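Next to palladium sit phosphorus groups and an alkyl chain, and we write the whole step on the board: `[Pd+:2]([CH2:5][CH2:4]c1cc([nH]c1)-c1c2nc(N)[nH]c2ccn1)(<-[P:1](C)(C)C)<-[P:3](C)(C)C>>[PdH+:2]<-1(<-[P:1](C)(C)C)(<-[CH:4](c2c[nH]c(c2)-c2nccc3[nH]c(N)nc23)=[CH2:5]1)<-[P:3](C)(C)C`. The step is the loss of a beta hydrogen from a cationic palladium alkyl to the metal. Let us walk along the chain from the metal outward. C5 is the end carbon, bonded to palladium and to C4. C4 in turn carries H4 and a pyrrole ring. That pyrrole leads through a single bond to a pyridine carbon next to the pyridine nitrogen, and the pyridine shares an edge with an imidazole that bears an amino group. These rings pass through the drawing untouched. The origin of both energies and geometries is OrbMol v2 (a neural network potential). Now we turn to the company the metal keeps. The ligands of Pd2 at the start include two trimethylphosphine ligands. In the end drawing P1 and P3 remain on palladium, and C4 and C5 both point at it. Arrows in the drawing mark atoms through which ligands lend electrons to the metal, and neighbouring carbons with arrows are held side-on as one unit. Which atoms move, then? By the drawing, Pd2-H4 forms, and C4-H4 breaks; C4 joins Pd2 as part of the bound alkene. The complex is a cation with one charge, taken without a counterion.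

The drawing leaves several things open, and we put them as questions. Does anything hold H4 to the metal before the step begins? The drawing leaves it out, but at the start H4 and C4 are already held by Pd2, an agostic contact. Which group stands opposite which on palladium? At the start C5 stands across Pd2 from P3, at the end the former H4 from P1, and no rearranged form was examined.

Now we take the shape at the three points. How far has H4 travelled by the top? At the outset C4-H4 is 1.19 Å, at the top 1.69 Å. Pd2-H4 is 1.59 Å at the top and 1.55 Å at the finish. What does the metal do with the carbons it holds? Pd2-C4 runs from 2.33 Å at the outset to 2.31 Å at the top. Pd2-C5 moves from 2.03 Å through 2.14 Å at the top to 2.30 Å. Does the chain between them turn into an alkene by the top, or only at the finish? C5-C4 is 1.41 Å at the top, against 1.50 Å at the outset and 1.37 Å at the finish. How do the phosphorus ligands respond? Pd2-P1 runs from 2.25 Å at the outset to 2.34 Å at the top and to 2.39 Å at the finish. At the outset Pd2-P3 is 2.36 Å, at the top 2.30 Å, at the finish 2.26 Å. Finally we look at the three atoms C4, H4 and palladium together. At the top the angle C4-H4-Pd2 is 89°, at the finish 72°.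

Before the energies we settle their level. OrbMol v2 approximates ωB97M-V/def2-TZVPD, and a small network trained at this level on like steps corrected the electronic energies. Those are the numbers we carry forward. Gas-phase electronic energy is meant, measured from the first minimum, unless said otherwise. On this footing the step carries a 4.7 kcal/mol barrier in electronic energy. One initial conformer lies behind the barrier. The step ends 2.1 kcal/mol above its start in electronic energy. We also write down a barrier that comes to 4.0 kcal/mol in free energy (298 K, one atmosphere, low modes after Grimme). Thermal terms come from the potential without the correction. The free energy of the step at 298 K comes to 2.1 kcal/mol. How firmly do these figures stand? Zero-point energy is missing from the electronic energies, and a hydrogen moves in this step. One barrier of the step, forward or back, lies near the method's error.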